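`C[c:7]1[n:1][n:9][cH:6][n:2][n:8]1.CCS[CH:3]=[CH2:4]`

Notes on this step. On the six-membered ring of four nitrogens and two carbons, C7 carries a methyl group and C6 carries a hydrogen. On the alkene, C3 carries the ethylthio group through its sulfur and C4 is the methylene end. The step as drawn: `C[c:7]1[n:1][n:9][cH:6][n:2][n:8]1.CCS[CH:3]=[CH2:4]>>CCS[C@H:3]1[C@:7]2(C)[N:1]=[N:9][C@@H:6]([N:2]=[N:8]2)[CH2:4]1`. As drawn, from left to right, this step is a Diels-Alder reaction of an azine with an alkene. Bonds C7-C3 and C6-C4 form, and C3-C4 drops to a single bond. C7 and C6 end up joined by three two-atom bridges: N1 and N9, N8 and N2, C3 and C4.

The forecaster reasoned that the sulfur should push electron density onto C4 and that C6 should be the more electrophilic ring carbon. It reasoned that the methyl and ethylthio groups should push the barrier a bit above that of an unsubstituted ring. The forecaster reasoned that the four nitrogens should leave the ring weakly stabilized, so the price of giving it up should stay limited. It reasoned that two sigma bonds should replace weaker pi bonding, which should make the reaction energy clearly negative. It expected the bicyclic product and its azo units to hand some of that back.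

What follows is electronic energy at ωB97M-V/def2-TZVP on geometries from B3LYP-D3(BJ)/def2-SVP in the gas phase wherever nothing else is named, with each barrier counted from the separated molecules. The saddle point sits at a 15.2 kcal/mol barrier in electronic energy above the separated molecules at ωB97M-V/def2-TZVP//B3LYP-D3(BJ)/def2-SVP in the gas phase. Concerning the height, the blind forecast of 19.0 kcal/mol for the barrier in electronic energy above the separated molecules at ωB97M-V/def2-TZVP//B3LYP-D3(BJ)/def2-SVP in the gas phase was 3.8 kcal/mol too high.

Now the same saddle point through the other kinds of energy. The next one on the ladder gives a 17.1 kcal/mol barrier in electronic energy with zero-point energy above the separated molecules at ωB97M-V/def2-TZVP//B3LYP-D3(BJ)/def2-SVP in the gas phase. After it comes a 16.2 kcal/mol barrier in enthalpy above the separated molecules at ωB97M-V/def2-TZVP//B3LYP-D3(BJ)/def2-SVP in the gas phase. Then comes a 32.4 kcal/mol barrier in free energy (harmonic, 1 atm) above the separated molecules at ωB97M-V/def2-TZVP//B3LYP-D3(BJ)/def2-SVP in the gas phase. A different treatment of the soft vibrations leaves a 31.9 kcal/mol barrier in free energy (low modes after Grimme, 1 atm) above the separated molecules at ωB97M-V/def2-TZVP//B3LYP-D3(BJ)/def2-SVP in the gas phase. The standard state of a free energy for dissolved molecules takes each species at unit molarity rather than at unit pressure. Switching to it gives a 30.5 kcal/mol barrier in free energy (harmonic, 1 M) above the separated molecules at ωB97M-V/def2-TZVP//B3LYP-D3(BJ)/def2-SVP in the gas phase, and the version with the soft vibrations treated differently is a 30.0 kcal/mol barrier in free energy (low modes after Grimme, 1 M) above the separated molecules at ωB97M-V/def2-TZVP//B3LYP-D3(BJ)/def2-SVP in the gas phase.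

Next question: where does the count start? Moving the zero to the minimum at the reactant end of the path, the calculation has a 21.5 kcal/mol barrier in electronic energy above the complex of the two partners at ωB97M-V/def2-TZVP//B3LYP-D3(BJ)/def2-SVP in the gas phase. From that same minimum the free-energy count stands at a 25.8 kcal/mol barrier in free energy (harmonic, 1 atm) above the complex of the two partners at ωB97M-V/def2-TZVP//B3LYP-D3(BJ)/def2-SVP in the gas phase, and with the soft vibrations treated differently at a 24.5 kcal/mol barrier in free energy (low modes after Grimme, 1 atm) above the complex of the two partners at ωB97M-V/def2-TZVP//B3LYP-D3(BJ)/def2-SVP in the gas phase.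

The distance between the two zeros is worth writing down as well. Counted from the complex of the two partners the barrier in electronic energy at B3LYP-D3(BJ)/def2-SVP in the gas phase is 9.3 kcal/mol higher than counted from the separated molecules. The depth of the complex is no sharp number here: in a double-zeta basis close partners borrow each other's basis functions, and that lowers both the complex and the transition state by a few kcal/mol against the separated molecules.

Last, where the step leads. The step delivers a reaction energy of -22.7 kcal/mol in electronic energy between the separate, relaxed molecules of the two sides at ωB97M-V/def2-TZVP//B3LYP-D3(BJ)/def2-SVP in the gas phase. The blind forecast of -27.0 kcal/mol for the reaction energy in electronic energy between the separate, relaxed molecules of the two sides at ωB97M-V/def2-TZVP//B3LYP-D3(BJ)/def2-SVP in the gas phase was 4.3 kcal/mol too low. The path shows a reaction energy of -16.3 kcal/mol in electronic energy between the minima at the two ends of the path at ωB97M-V/def2-TZVP//B3LYP-D3(BJ)/def2-SVP in the gas phase. Its two ends also carry a reaction energy of -11.6 kcal/mol in electronic energy between the minima at the two ends of the path at B3LYP-D3(BJ)/def2-SVP in the gas phase.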